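We stand at the reactant end of the path, with every bond still as drawn on the left of this line: `O=[C:9]=[C:2](Cl)Cl.COCC[C:3]#[CH:7]>>COCC[C:3]1=[CH:7][C:9](=O)[C:2]1(Cl)Cl`. The step drawn here, read from left to right, is a [2+2] cycloaddition of a ketene with an alkyne to a cyclobutenone.

Let us read the two reactants slowly. The ketene `O=[C:9]=[C:2](Cl)Cl` carries both of its chlorine atoms on C2. C2 is doubly bonded to C9, and C9 is doubly bonded to oxygen. The alkyne `[CH:7]#[C:3]CCOC` has its triple bond between C3 and C7. C7 carries the hydrogen, and C3 carries the chain of two methylene groups that leads to the ether oxygen and its methyl group.

Now the right-hand side. The product `COCC[C:3]1=[CH:7][C:9](=O)[C:2]1(Cl)Cl` holds a four-membered ring of carbon atoms. We walk round that ring from C3 to C7, on to C9, on to C2 and back to C3. Two bonds form, C2-C3 and C9-C7. C2-C9 drops to a single bond. C7-C3 is drawn triple on the left and double on the right. The chlorine atoms stay on C2, the oxygen stays on C9, and the chain stays on C3.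

We need two conventions on the board as well. Throughout, unless the sentence names something else, read every energy as electronic energy at B3LYP-D3(BJ)/def2-SVP in the gas phase and every barrier as measured from the complex of the two partners. Here, by bond order is meant the Wiberg bond order in the IAO basis.

We put a finger on the atom pairs C2-C3 and C9-C7: 2% of the way along the stretch of the path in which the bonds change, the electronic energy at B3LYP-D3(BJ)/def2-SVP in the gas phase lies 8.9 kcal/mol above the complex of the two partners; C2-C3 measures 3.08 Å (bond order 0.01), C9-C7 measures 2.37 Å (0.11).

How high is the pass between the two ends of this path? The calculation finds a 13.0 kcal/mol barrier above the complex of the two partners, in electronic energy at B3LYP-D3(BJ)/def2-SVP in the gas phase. Beside it we write a 16.8 kcal/mol barrier above the complex of the two partners, in electronic energy at ωB97M-V/def2-TZVP//B3LYP-D3(BJ)/def2-SVP in the gas phase.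

Where on the stretch does the transition state lie? On the computed path, 16% of the stretch of the path in which the bonds change lies before the transition state.

And how far have the two forming bonds moved at that saddle point? At the transition state the two forming bonds stand, on average, at 23% of their change in bond order; under 40% counts as early and over 60% as late, so it is early; the per cent of the stretch measures something else, the place on the way.

Do C2-C3 and C9-C7 change together or one after the other? Along the path C9-C7 changes before C2-C3. For each bond we can mark its own place on the stretch: C9-C7 is half changed at 19% of the stretch of the path in which the bonds change, and C2-C3 is half changed at 74% of that stretch.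

We also note the overall shape on the board: the path runs in two stages through a single transition state, with no minimum between them.

Back to our two pairs of atoms, C2-C3 and C9-C7: 76% of the way along the stretch of the path in which the bonds change, the electronic energy at B3LYP-D3(BJ)/def2-SVP in the gas phase lies 4.1 kcal/mol above the complex of the two partners; C2-C3 measures 2.21 Å (bond order 0.53), C9-C7 measures 1.52 Å (0.91).

At 76% of that stretch the path is not yet at its end: the energy there lies 59.1 kcal/mol above the minimum at the product end of the path. The step as a whole comes to a -55.0 kcal/mol reaction energy between the minima at the two ends of the path, in electronic energy at B3LYP-D3(BJ)/def2-SVP in the gas phase.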